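Notes to self on `[H]/N=[C:9](/[CH2:7][CH:6]=O)[CH2:1]C>>N=[C:9]=[CH2:7].C[CH2:1][CH:6]=O`. Start from the drawing of the reactant `[H]/N=[C:9](/[CH2:7][CH:6]=O)[CH2:1]C`. The imine carbon C9 carries three things: the nitrogen with its hydrogen, the ethyl group through its methylene C1, and the methylene C7. C7 in turn is bonded to the aldehyde carbon C6, which bears the carbonyl oxygen and one hydrogen. The products are `N=[C:9]=[CH2:7]` and `C[CH2:1][CH:6]=O`.

Reading the two sides against each other: C1-C6 forms, C7-C6 breaks, C1-C9 breaks. C7-C9 rises to a double bond in the cumulated product. The ethyl group therefore moves from C9 to C6, and the reacting atoms C9, C7, C6 and C1 close a ring of four atoms at the transition state.

What would one expect with only the structures in hand? The forecaster reasoned that a saturated alkyl carbon should bridge two partners poorly in a four-centre array, so the barrier was expected to lie above ordinary pericyclic values. The forecaster pictured C1 as a nucleophile displacing C7 from the carbonyl carbon, so the new bond to C6 should develop while the bond from C6 to C7 is still intact. The forecaster thought that cutting C1 away from C9 would be the costly motion and would set the height of the barrier. On the position, the forecaster expected the transition state to lie midway in the overall change. The forecaster also expected the transfer of C1 to take place around the transition state, and it reasoned that the cleavage at C6 with ketenimine formation would come as a second stage.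

Now the calculation, walked from the reactant end. Conventions once, for later reading: the level is B3LYP-D3(BJ)/def2-SVP in the gas phase and the energies are given in electronic energy, unless something else is named; a barrier is counted from the minimum at the reactant end of the path. Also, the bond orders are of Wiberg's kind, in the IAO basis and the charges are IAO charges.

The thing to watch at the first stop is where the migrating methylene stands between its old and new partner: at 25% of the stretch of the path in which the bonds change the electronic energy at B3LYP-D3(BJ)/def2-SVP in the gas phase is 67.3 kcal/mol above the minimum at the reactant end of the path, with C1-C6 at 2.22 Å (bond order 0.15), C7-C6 at 1.54 Å (0.93), C1-C9 at 2.11 Å (0.65).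

Next question: where is the top, and how high? In the calculation the transition state comes at 50% of the stretch of the path in which the bonds change. The climb comes out as a barrier of 89.5 kcal/mol in electronic energy above the minimum at the reactant end of the path at B3LYP-D3(BJ)/def2-SVP in the gas phase. Single points on the same geometries give a barrier of 93.2 kcal/mol in electronic energy above the minimum at the reactant end of the path at ωB97M-V/def2-TZVP//B3LYP-D3(BJ)/def2-SVP in the gas phase. On the height, the blind forecast of 62.0 kcal/mol for the barrier in electronic energy above the minimum at the reactant end of the path at B3LYP-D3(BJ)/def2-SVP in the gas phase lies 27.5 kcal/mol under the calculated value. The blind forecast that the transition state would be central holds: judged by how far the bond changes have come, the transition state is central.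

Do the bonds change as one or in sequence? For the ethyl group's old bond, C1-C9 reaches half of its change at 34% of the stretch of the path in which the bonds change. For the new one, C1-C6 reaches half of its change at 46% of that stretch. For the bond between the aldehyde carbon and the methylene, C7-C6 reaches half of its change at 70% of that stretch. As to the sequence, the blind forecast that C1-C6 would change before C7-C6 along the path holds: along the path C7-C6 lags behind C1-C6. The other breaking bond gets its own statement: along the path C7-C6 lags behind C1-C9. Concerning the profile's shape, the blind forecast that the path would run in two stages does not hold: the path has a single stage.

Last stop, close to the product end. Look at what remains between C6 and C7 and at how the ethyl group sits on the aldehyde carbon: at 97% of the stretch of the path in which the bonds change the electronic energy at B3LYP-D3(BJ)/def2-SVP in the gas phase is 44.8 kcal/mol above the minimum at the reactant end of the path, with C1-C6 at 1.53 Å (bond order 0.98), C7-C6 at 2.23 Å (0.15), C1-C9 at 2.76 Å (0.00).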